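`C[N+:2]([B-:5](F)(F)[CH2:1][C:6](c1ccccc1)=[CH2:4])=[CH2:3]`

Notes to self on this one. The ring to keep in view has six atoms: C3, N2, B5, C1, C6 and C4. Going round it once: C3 is a methylene carbon double-bonded to N2. N2 also carries a methyl group and a formal positive charge, and it is bonded to B5. B5 carries two fluorines and a formal negative charge, and it is bonded to C1. C1 is a methylene carbon bonded to C6. C6 carries the phenyl group and is double-bonded to C4, a methylene end. C4 and C3 are the two ring atoms with no bond between them in the reactant.

The reaction as drawn: `C[N+:2]([B-:5](F)(F)[CH2:1][C:6](c1ccccc1)=[CH2:4])=[CH2:3]>>C[N:2]([B:5](F)F)[CH2:3][CH2:4][C:6](c1ccccc1)=[CH2:1]`

As drawn, from left to right, this step is a transfer of the allyl group from boron to the imine carbon within the adduct of an allylborane with an imine, over a ring of six, giving an aminoborane.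

Reading the two sides against each other: C4-C3 forms and C1-B5 breaks. C6-C1 rises to a double bond, C4-C6 drops to a single bond, and N2-C3 drops to a single bond. On the product side, B5 and N2 stand without formal charges, with the two fluorines on B5 and the methyl group on N2. The phenyl group stays on C6. The three carbons C1, C6 and C4 stay joined in one chain: on the reactant side that chain hangs on B5 through C1, and on the product side it hangs on C3 through C4.

Open for now: the place of the transition state on the path, its height, and its position between the two ends.

Here the level is B3LYP-D3(BJ)/def2-SVP in the gas phase, energies are told in electronic energy and a barrier is measured from the minimum at the reactant end of the path, save where something else is named. The transition state computed for this step is a boat. The bond orders are of Wiberg's kind, in the IAO basis.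

The bonds to watch along the path are C4-C3 and C1-B5. The point at 27% of the stretch of the path in which the bonds change has an electronic energy at B3LYP-D3(BJ)/def2-SVP in the gas phase of 8.6 kcal/mol above the minimum at the reactant end of the path, with 2.42 Å for C4-C3 (bond order 0.17), 1.71 Å for C1-B5 (0.76).

Where does the transition state lie? The transition state comes at 47% of the stretch of the path in which the bonds change.

What do C4-C3 and C1-B5 look like at that place? The point at 47% of the stretch of the path in which the bonds change has an electronic energy at B3LYP-D3(BJ)/def2-SVP in the gas phase of 12.0 kcal/mol above the minimum at the reactant end of the path, with 2.09 Å for C4-C3 (bond order 0.46), 1.85 Å for C1-B5 (0.58).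

How high is the barrier, then? The calculation gives a 12.0 kcal/mol barrier at B3LYP-D3(BJ)/def2-SVP in the gas phase, in electronic energy, above the minimum at the reactant end of the path. Right beside it stands a 16.3 kcal/mol barrier at ωB97M-V/def2-TZVP//B3LYP-D3(BJ)/def2-SVP in the gas phase, in electronic energy, above the minimum at the reactant end of the path.

Is this transition state early or late? Early or late is judged here by the bond orders: on average the two forming and breaking bonds have come 40% of their way at the transition state (early under 40%, late over 60%), which makes it central; the place on the way, in per cent of the stretch, is a second measure. The path has a single stage.

Back to C4-C3 and C1-B5 once more. The point at 73% of the stretch of the path in which the bonds change has an electronic energy at B3LYP-D3(BJ)/def2-SVP in the gas phase of 1.8 kcal/mol below the minimum at the reactant end of the path, with 1.71 Å for C4-C3 (bond order 0.87), 2.14 Å for C1-B5 (0.23). The path goes on beyond the point at 73% of that stretch: the energy there is still 20.6 kcal/mol above the minimum at the product end of the path. Overall the step has a -22.4 kcal/mol reaction energy at B3LYP-D3(BJ)/def2-SVP in the gas phase, in electronic energy, between the minima at the two ends of the path.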